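Both paths start from one molecule, `CC(=O)O/[CH:8]=[CH:2]/[O:3][CH2:1][CH:4]=[CH2:9]`, and both have to do the same work on it. C8 carries the acetoxy group and is doubly bonded to C2; C2 bears O3; O3 is tied to C1 of an allyl chain that runs on through C4 to C9. In the same step the new bond C8-C9 forms, O3-C1 breaks, C2-O3 rises to a double bond, C1-C4 rises to a double bond, C8-C2 drops to a single bond and C4-C9 drops to a single bond. On the chair path the change is written `CC(=O)O/[CH:8]=[CH:2]/[O:3][CH2:1][CH:4]=[CH2:9]>>CC(=O)O[C@@H:8]([CH2:9][CH:4]=[CH2:1])[CH:2]=[O:3]`; on the boat path, `CC(=O)O/[CH:8]=[CH:2]/[O:3][CH2:1][CH:4]=[CH2:9]>>CC(=O)O[C@H:8]([CH2:9][CH:4]=[CH2:1])[CH:2]=[O:3]`. The two drawings differ at C8, which has opposite configuration in them, but the hand drawn is arbitrary: the products are mirror images, and each path gives both from the achiral reactant. At each transition state the reacting atoms form a ring of six atoms, a chair on one path and a boat on the other.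

If the list of bonds is identical, what is there to tell the paths apart? Three things have to be known: how far each transition state has come, how high each barrier stands from a shared zero, and whether anything in the geometry goes with the gap.

Take the chair path. Where do the bonds that form and break stand at its saddle point? The optimised structure has lengths of 2.36 Å for C8-C9 and 1.94 Å for O3-C1 at the chair transition state. Lengths leave open how far each bond has travelled, and that needs a measure: bond orders are Wiberg bond orders in the IAO basis, at B3LYP-D3(BJ)/def2-SVP. On average the two forming and breaking bonds stand at 42% of their change in bond order at the chair transition state, and the structure comes with a synchronicity of 0.70 at the chair transition state.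

The boat path faces the same questions. Its saddle point shows lengths of 2.46 Å for C8-C9 and 2.00 Å for O3-C1 at the boat transition state. On average the two forming and breaking bonds stand at 43% of their change in bond order, with a synchronicity of 0.60 at the boat transition state.

Now the heights, and a height needs a zero: barriers are counted from the reactant at its lowest located minimum; unless something else is named they are given in electronic energy, in the gas phase, at ωB97M-V/def2-TZVP//B3LYP-D3(BJ)/def2-SVP. What separates the two paths in energy? Going from the boat path to the chair path lowers the barrier in electronic energy above the reactant at its lowest located minimum at ωB97M-V/def2-TZVP//B3LYP-D3(BJ)/def2-SVP in the gas phase by 5.0 kcal/mol, from 34.2 kcal/mol to 29.2 kcal/mol. The chair path is favoured over the boat path, of the paths computed.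

A gap between barriers invites a check on the far side of the reaction. Do the products differ in energy? The reaction energy in electronic energy between the separate, relaxed molecules of the two sides at ωB97M-V/def2-TZVP//B3LYP-D3(BJ)/def2-SVP in the gas phase on the boat path, -21.7 kcal/mol, and that on the chair path, -21.4 kcal/mol, are about the same. The small gap between these enantiomers can only come from the conformers computed.

Then the geometry, one bond at a time. What of the forming bond? C8-C9 at the boat transition state, 2.46 Å, is longer than that bond at the chair transition state, 2.36 Å. And the breaking one? O3-C1 at the chair transition state, 1.94 Å, is shorter than that bond at the boat transition state, 2.00 Å. Within each structure, which of the two has come further? At the chair transition state, C8-C9 is less advanced than O3-C1, and at the boat transition state, C8-C9 is less advanced than O3-C1. Does the mean progress differ? The mean share of their change in bond order that the two forming and breaking bonds have made at the boat transition state, 43%, and that at the chair transition state, 42%, are about the same. How evenly do the two bonds move? The synchronicity at the chair transition state, 0.70, is larger than that at the boat transition state, 0.60. And the place on the path? The transition state is central in both paths.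

The calculation also holds a second pair of barriers: the barrier in electronic energy above the reactant at its lowest located minimum at B3LYP-D3(BJ)/def2-SVP in the gas phase on the boat path, 28.1 kcal/mol, is higher than that on the chair path, 23.7 kcal/mol.

Does the C8-C9 distance at the transition state go along with the barrier here?

In this pair the lower barrier in electronic energy above the reactant at its lowest located minimum at ωB97M-V/def2-TZVP//B3LYP-D3(BJ)/def2-SVP in the gas phase goes with the shorter C8-C9 distance at the transition state.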